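`C/[N:7]=[C:3](C)/[CH:4]=[C:8](/c1cccc(F)c1)[CH3:6]`

Notes on one hydrogen shift. The bond to make is H6-N7, the bond to break is H6-C6, and H6 changes partners. The step as drawn: `C/[N:7]=[C:3](C)/[CH:4]=[C:8](/c1cccc(F)c1)[CH3:6]>>C[NH:7]/[C:3](C)=[CH:4]\[C:8](c1cccc(F)c1)=[CH2:6]`. The step drawn here, read from left to right, is a [1,5] sigmatropic shift of hydrogen from a methyl group, cis to the imine carbon and facing the lone pair of nitrogen, to the nitrogen of a 1-azadiene, giving a dienamine.

Reading the left side atom by atom: C6 is a methyl carbon on C8, and C8 also carries the aryl ring with its fluorine. C8 is double-bonded to C4, and C4 is joined to C3. C3 bears a methyl group of its own and is double-bonded to N7, and N7 bears one more methyl group. The chain of heavy atoms therefore runs C6, C8, C4, C3, N7, and H6 has to travel from one end of that chain to the other.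

On the right side the drawn double bonds sit elsewhere. C6-C8 rises to a double bond and C4-C3 rises to a double bond, while C8-C4 drops to a single bond and C3-N7 drops to a single bond. N7 now holds the former H6 and its methyl group, and C6 has become a methylene end. The aryl ring stays on C8.

The saddle point and the minima on both sides were optimised at B3LYP-D3(BJ)/def2-SVP, and every other level here is a single point on those geometries. What does it cost to carry H6 across at the geometry's own level? What do the other levels give for that barrier, and for the energy between the two ends? Plan of attack: the geometry's own level, then its variant lacking the dispersion term, then a second functional, then a third with two basis sets.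

Conventions first. Here the level is B3LYP-D3(BJ)/def2-SVP in the gas phase, energies are told in electronic energy and a barrier is measured from the reactant at its lowest located minimum, save where something else is named. The step comes out with a barrier of 21.6 kcal/mol at B3LYP-D3(BJ)/def2-SVP in the gas phase, in electronic energy, above the reactant at its lowest located minimum. Between its two ends lies a -0.1 kcal/mol reaction energy at B3LYP-D3(BJ)/def2-SVP in the gas phase, in electronic energy, between the reactant and the product, each at its lowest located minimum.

Strip off the dispersion term and the step has a barrier of 22.0 kcal/mol at B3LYP/def2-SVP//B3LYP-D3(BJ)/def2-SVP in the gas phase, in electronic energy, above the reactant at its lowest located minimum. The same single points yield a 2.1 kcal/mol reaction energy at B3LYP/def2-SVP//B3LYP-D3(BJ)/def2-SVP in the gas phase, in electronic energy, between the reactant and the product, each at its lowest located minimum. At B3LYP-D3(BJ)/def2-SVP, in electronic energy, the D3(BJ) dispersion term moves the barrier, counted from the reactant at its lowest located minimum, by 0.4 kcal/mol: the two values count as about the same.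

Now the same basis set with a second functional, dispersion term kept. This single point gives the step a barrier of 19.7 kcal/mol at PBE0-D3(BJ)/def2-SVP//B3LYP-D3(BJ)/def2-SVP in the gas phase, in electronic energy, above the reactant at its lowest located minimum. For the two ends there is a -0.6 kcal/mol reaction energy at PBE0-D3(BJ)/def2-SVP//B3LYP-D3(BJ)/def2-SVP in the gas phase, in electronic energy, between the reactant and the product, each at its lowest located minimum. From B3LYP-D3(BJ)/def2-SVP to PBE0-D3(BJ)/def2-SVP//B3LYP-D3(BJ)/def2-SVP the barrier, counted from the reactant at its lowest located minimum, falls by 1.9 kcal/mol; both barriers are in electronic energy in the gas phase.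

Then the third functional, with its two basis sets in turn. The first pairing gives a barrier of 26.9 kcal/mol at M06-2X/6-31G(d)//B3LYP-D3(BJ)/def2-SVP in the gas phase, in electronic energy, above the reactant at its lowest located minimum. Next to it stands a 3.5 kcal/mol reaction energy at M06-2X/6-31G(d)//B3LYP-D3(BJ)/def2-SVP in the gas phase, in electronic energy, between the reactant and the product, each at its lowest located minimum. From B3LYP-D3(BJ)/def2-SVP to M06-2X/6-31G(d)//B3LYP-D3(BJ)/def2-SVP the barrier, counted from the reactant at its lowest located minimum, rises by 5.3 kcal/mol; both barriers are in electronic energy in the gas phase.

The second pairing gives a barrier of 24.9 kcal/mol at M06-2X/6-311+G(d,p)//B3LYP-D3(BJ)/def2-SVP in the gas phase, in electronic energy, above the reactant at its lowest located minimum. Next to that stands a -0.4 kcal/mol reaction energy at M06-2X/6-311+G(d,p)//B3LYP-D3(BJ)/def2-SVP in the gas phase, in electronic energy, between the reactant and the product, each at its lowest located minimum. From B3LYP-D3(BJ)/def2-SVP to M06-2X/6-311+G(d,p)//B3LYP-D3(BJ)/def2-SVP the barrier, counted from the reactant at its lowest located minimum, rises by 3.3 kcal/mol; both barriers are in electronic energy in the gas phase.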